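I start with the drawn structures. Each ring holds five atoms: the 4-methoxyphenyl member `COc1ccc([C:9]2=[CH:1][CH2:7][C:8](=[O:2])[CH2:3]2)cc1` and the chloro member `[O:2]=[C:8]1[CH2:7][CH:1]=[C:9](Cl)[CH2:3]1`. The carbonyl carbon C8 is bonded to C3 and C7. The ring double bond joins C9 and C1. The group that varies sits on C9, and that is the one change between the two. C9 is joined to C3, and C3 loses its bond to C8. The group therefore stands next to a bond that breaks, and it stays on C9 throughout.

What must happen? C7-C8 breaks. C3-C8 breaks. C7-C1 rises to a double bond, and so does C9-C3. C1-C9 drops to a single bond. C8 and O2 leave as carbon monoxide, and C8-O2 rises to a triple bond. I commit to that list.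

Now the group. The forecaster reasoned that it would act through the pi system. It reasoned that a larger conjugated system would spread the developing pi density and lower the barrier. The forecaster expected the 4-methoxyphenyl group to stabilize the transition state more than the reactant. The forecaster expected the chloro group to interact with the alkene and the diene to a similar extent. The forecaster concluded that the 4-methoxyphenyl member would have the lower barrier. It also guessed the size of that gap.

Now the energies. What follows is electronic energy at ωB97M-V/def2-TZVP on geometries from B3LYP-D3(BJ)/def2-SVP in the gas phase wherever nothing else is named, with each barrier counted from the reactant at its lowest located minimum. The blind forecast that the 4-methoxyphenyl member would have the lower barrier does not hold: the barrier in electronic energy above the reactant at its lowest located minimum at ωB97M-V/def2-TZVP//B3LYP-D3(BJ)/def2-SVP in the gas phase for the 4-methoxyphenyl member, 57.0 kcal/mol, is higher than that for the chloro member, 55.8 kcal/mol. Then the size. The blind forecast of 1.5 kcal/mol for the gap by which the 4-methoxyphenyl member would lie below the other, both barriers taken in electronic energy above the reactant at its lowest located minimum at ωB97M-V/def2-TZVP//B3LYP-D3(BJ)/def2-SVP in the gas phase, came out 2.7 kcal/mol too large. Side by side, the barrier in electronic energy above the reactant at its lowest located minimum at ωB97M-V/def2-TZVP//B3LYP-D3(BJ)/def2-SVP in the gas phase of the 4-methoxyphenyl member lies 1.2 kcal/mol above that of the chloro member.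

I turn to the saddle point. The bond to ask about now is C3-C8. Its carbon C3 is joined to C9, the carrier of the group. C3-C8 at the transition state of the 4-methoxyphenyl member, 2.07 Å, is shorter than that bond at the transition state of the chloro member, 2.12 Å. Then C7-C8, whose carbon C7 sits on C1. C7-C8 at the transition state of the 4-methoxyphenyl member, 2.17 Å, is longer than that bond at the transition state of the chloro member, 2.13 Å.

Next I set the two bonds of each member against each other. C3-C8 at the transition state of the 4-methoxyphenyl member, 2.07 Å, is shorter than C7-C8, 2.17 Å. C7-C8 at the transition state of the chloro member, 2.13 Å, and C3-C8, 2.12 Å, are about the same.

Lengths alone are not enough for me. I want progress too. By bond order is meant the Wiberg bond order in the IAO basis, at B3LYP-D3(BJ)/def2-SVP. At the transition state of the chloro member, C7-C8 and C3-C8 are about equally far along. Across the pair, the two members are about the same in the mean share of their change in bond order that the two breaking bonds have made and the synchronicity, all at the transition state. The transition state is central in both members.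

Where does the step end? The reaction energy in electronic energy between the separate, relaxed molecules of the two sides at ωB97M-V/def2-TZVP//B3LYP-D3(BJ)/def2-SVP in the gas phase for the 4-methoxyphenyl member, 26.7 kcal/mol, is higher than that for the chloro member, 24.0 kcal/mol.

I look once again at the two barriers. The barrier in electronic energy above the reactant at its lowest located minimum at B3LYP-D3(BJ)/def2-SVP in the gas phase for the 4-methoxyphenyl member, 55.3 kcal/mol, is higher than that for the chloro member, 53.4 kcal/mol.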